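`[c:2]1([nH]nnn1)[C@H:5]1[CH2:4][CH2:1][C@:9]([CH2:8][CH2:7]1)([c:6]1ccc(c(c1)OC1CCCC1)OC)[C:3]#N`

The ring C9-C1-C4-C5-C7-C8 is the part that moves, and you asked what that motion costs. Here is the molecule: `[c:2]1([nH]nnn1)[C@H:5]1[CH2:4][CH2:1][C@:9]([CH2:8][CH2:7]1)([c:6]1ccc(c(c1)OC1CCCC1)OC)[C:3]#N`. This six-membered carbon ring holds everything of interest. C9 carries the cyano group through C3 and an aryl ring through C6, and that aryl ring bears a methoxy group and a cyclopentyloxy group. C5, across the ring from C9, carries the tetrazole through C2. What happens here is a cyclohexane ring passing out of its chair. In the chair, C6 on C9 is equatorial, C3 on C9 is axial and C2 on C5 is axial. From the chair the ring goes over to a twist-boat. Both energies and geometries stem from a neural network potential named OrbMol v2.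

Before any energy was computed, the forecaster took bare cyclohexane as the baseline and then adjusted for what hangs on the ring. C9 and C5 sit across the ring from each other, so the forecaster reasoned that the axial cyano group and the axial tetrazole pointed to opposite faces and could not touch in either form. The slim cyano group was judged cheap, while the flat tetrazole on C5 was taken as the real strain in the chair, pressing on the axial hydrogens on C1 and C8. The forecaster argued that this strain raised the starting minimum and that the twist-boat relieved it by moving C2 outward, which put the end form below the parent value. The aryl group on C6 was expected to stay outward and turn only a little, its ortho hydrogens brushing those on C1 and C8. The quaternary C9 was thought to make eclipsing costly if the crest involved torsions around C9-C1 or C9-C8, offsetting the relief from the tetrazole, and the crest was placed with its flattened stretch near C4-C5-C7, away from C9. Overall the forecaster settled on a barrier near or just under the parent value and a reaction energy somewhat reduced.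

Now set that forecast beside the calculation. The potential mimics ωB97M-V in def2-TZVPD. Here is how to read the numbers that follow. Counting starts at the starting minimum, in gas-phase electronic energy. On this scale the ring meets a barrier of 11.9 kcal/mol. The barrier comes from a single starting conformer. On the barrier the forecaster offered 10.3 kcal/mol, which is 1.6 kcal/mol too low. Counted from the start, the final form is 6.4 kcal/mol higher. The guess for end minus start, 4.5 kcal/mol, came out 1.9 kcal/mol too low. The same crest carries a barrier of 5.5 kcal/mol for the way back. Now look at the shape of the ring along the path. At the transition state the total pucker of the ring comes to 0.58 Å; it is 0.55 Å in the chair and 0.79 Å in the twist-boat. That answers your question for this path, from this chair. Other ways out of this chair, and the other chair, were not computed. Whether this chair is the lower of the two was not computed.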